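Right. I start at the reactant end, with two separate molecules and every drawn bond intact. The reaction as drawn is `C[Si](C)(C)C[C:9]#[N+:6][CH2-:5].COC(=O)[C:3]#[N:7]>>COC(=O)[C:3]1=[N:7][CH2:5][N:6]=[C:9]1C[Si](C)(C)C`.

I read it atom by atom. In the ylide, C9 is triple-bonded to N6, and N6 carries the formal plus charge. C5 is a methylene end with the formal minus charge, single-bonded to N6. The chain C9, N6, C5 is three atoms long, and C9 and C5 are its two ends. C9 also holds a methylene group, and that methylene group holds the silicon with its three methyl groups.

In the other molecule, C3 carries the ester group and is triple-bonded to N7. That cyano group has two ends as well, C3 and N7.

Now the product side. It holds a ring of five atoms. I walk round it: C3, N7, C5, N6, C9, and back to C3. The ester group stays on C3. The silicon-bearing methylene group stays on C9. C5 now stands between two nitrogens, N6 and N7, and it still carries two hydrogens.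

I commit to the bookkeeping. Two bonds must form, C9-C3 and C5-N7. No drawn bond breaks. The drawing takes both C3-N7 and C9-N6 from a triple bond to a double bond.

As drawn, from left to right, this step is a 1,3-dipolar cycloaddition of a nitrile ylide to a cyano group.

I want numbers now, and I fix the terms for them. Energies are given in electronic energy at B3LYP-D3(BJ)/def2-SVP in the gas phase and a barrier is counted from the complex of the two partners, unless something else is named. Charges are IAO charges and bond orders are Wiberg bond orders in the IAO basis.

I look at the two gaps, C9-C3 and C5-N7. Once 1% of the stretch of the path in which the bonds change lies behind, the electronic energy at B3LYP-D3(BJ)/def2-SVP in the gas phase has come to 3.1 kcal/mol above the complex of the two partners; C9-C3 measures 2.60 Å (bond order 0.07), C5-N7 measures 2.94 Å (0.06).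

The path has a single stage.

Where does the transition state lie? The transition state is reached at 35% of the stretch of the path in which the bonds change.

How high is it? The climb comes out as a barrier of 5.3 kcal/mol in electronic energy above the complex of the two partners at B3LYP-D3(BJ)/def2-SVP in the gas phase. Beside it stands a barrier of 6.1 kcal/mol in electronic energy above the complex of the two partners at ωB97M-V/def2-TZVP//B3LYP-D3(BJ)/def2-SVP in the gas phase.

How far have the two forming bonds come at that saddle point? At the transition state the two forming bonds stand, on average, at 20% of their change in bond order; under 40% counts as early and over 60% as late, so it is early; the per cent of the stretch measures something else, the place on the way.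

I turn to C9-C3 and C5-N7 at that place. Once 35% of the stretch of the path in which the bonds change lies behind, the electronic energy at B3LYP-D3(BJ)/def2-SVP in the gas phase has come to 5.3 kcal/mol above the complex of the two partners; C9-C3 measures 2.22 Å (bond order 0.25), C5-N7 measures 2.58 Å (0.18).

At 35% of that stretch the path is not yet at its end: the energy there lies 65.0 kcal/mol above the minimum at the product end of the path. The step has a reaction energy of -59.7 kcal/mol in electronic energy between the minima at the two ends of the path at B3LYP-D3(BJ)/def2-SVP in the gas phase.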